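`COc1ccc([N+:9]([BH3-:4])=[CH2:8])cc1>>COc1ccc([N:9]([BH2:4])[CH3:8])cc1`

`C1COC([N+:9]([BH3-:4])=[CH2:8])O1>>C1COC([N:9]([BH2:4])[CH3:8])O1`

One class holds both reactions shown: taken from left to right as drawn, either one is a hydride shift from boron to carbon in the Lewis adduct of a borane and an imine.

Single change between the two structures: the group on N9, 4-methoxyphenyl in the 4-methoxyphenyl member and 1,3-dioxolan-2-yl in the 1,3-dioxolan-2-yl member. Left-hand side, both members: N9 carries a formal plus charge and a double bond to C8, a methylene end. N9 is also bonded to B4, which carries a formal minus charge and three hydrogens, H4 among them. Right-hand side, both members: a neutral molecule, with two hydrogens left on B4 and C8 now a methyl carbon. New on the right: the H4-C8 bond forms. Gone from the left: B4-H4 breaks, and C8-N9 drops to a single bond.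

Now the place of the group. On each side it stands directly on N9, an atom whose bonds change, and it is two bonds from both C8 and B4. In the 4-methoxyphenyl member, N9 is joined to a carbon of a six-membered ring, and the methoxy oxygen stands on the ring carbon opposite that one. In the 1,3-dioxolan-2-yl member, N9 is joined to the carbon between the two oxygens of a five-membered ring, so each of those oxygens is two bonds from N9.

Neither the kind of energy nor the level changes: each number is an electronic reaction energy at B3LYP-D3(BJ)/def2-SVP; lower means further towards the negative; at 1.0 kcal/mol or less apart, two reaction energies are too close to call; one definition serves both members: right-hand side less left-hand side, taken between the reactant and the product, each at its lowest located minimum; in the solvent model no structure is relaxed again: reactants and products stand as optimised in the gas phase.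

In the gas phase, -30.4 kcal/mol is computed as the reaction energy of the 4-methoxyphenyl member, -32.8 kcal/mol as that of the 1,3-dioxolan-2-yl member: the 1,3-dioxolan-2-yl member is lower in reaction energy by 2.4 kcal/mol.

Taken in a conductor-like polarizable continuum model of acetonitrile, the reaction energy is -24.4 kcal/mol in the 4-methoxyphenyl member's case and -25.4 kcal/mol in the 1,3-dioxolan-2-yl member's: too close to call, the difference being 1.0 kcal/mol.

The difference, the 1,3-dioxolan-2-yl member's reaction energy less the 4-methoxyphenyl member's, is itself a reaction energy: that of a formal exchange, the 1,3-dioxolan-2-yl member's reaction run forwards and the 4-methoxyphenyl member's run backwards.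

The 4-methoxyphenyl member's reaction energy shifts by +6.0 kcal/mol between the gas phase and the conductor-like model of acetonitrile; the 1,3-dioxolan-2-yl member's shifts by +7.4 kcal/mol; the difference was -2.4 kcal/mol and becomes -1.0 kcal/mol: a change of 1.4 kcal/mol.

In this class, where 115 pairs of 80 reactions are counted, signs aside, the median is 5.5 kcal/mol for a reaction energy's shift and 0.6 kcal/mol for a difference's change, and 1.0 kcal/mol bounds the change in eight pairs out of ten; 79 pairs can be ranked in the gas phase, and in the conductor-like model of acetonitrile the ranking is unchanged in 69, reversed in none and lost, as too close, in 10; this pair is part of that count.

If a further pair from the class is to be judged, take the difference in the conductor-like model of acetonitrile to be its value in the gas phase: within 1.0 kcal/mol of that value eight times out of ten; the ranking is kept in 69 of 79 ranked pairs; single reaction energies are shifted at least twice as much, 5.5 kcal/mol against 0.6 kcal/mol in the median; whether the continuum model is right in itself, these counts do not say.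

This pair's own difference changes by 1.4 kcal/mol between the two settings, outside the rule's 1.0 kcal/mol; the ranking that can be given in the gas phase, with the 1,3-dioxolan-2-yl member lower, is too close to call in the conductor-like model of acetonitrile.

How often such an estimate holds was counted on some computed cases of the class; for further cases it may hold less often.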